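Start with what sits on the reacting atoms in the reaction as drawn: `[N-:6]=[N+:1]=[O:3].COC(C[C:9]#[CH:8])OC>>COC(C[c:9]1[o:3][n:1][n:6][cH:8]1)OC`. The step drawn here, read from left to right, is a 1,3-dipolar cycloaddition of nitrous oxide to an alkyne. What does the nitrous oxide bring? It brings a chain of three atoms, with N1 in the middle between N6 and O3; N6 bears the formal negative charge, N1 bears the formal positive charge, and each end atom has no substituent. And the alkyne? C8 carries one hydrogen, while C9 carries a methylene group, and that methylene group is joined to a carbon bearing two methoxy groups and one hydrogen. Which bonds are new? Two bonds form: O3-C9 and N6-C8. What happens to the bonds already there? O3-N1 drops to a single bond, and C9-C8, a triple bond in the alkyne, becomes a bond of the product's ring. That ring has five members, C9, O3, N1, N6 and C8, and the product is drawn with no formal charges.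

Barriers are told in electronic energy, at B3LYP-D3(BJ)/def2-SVP; a barrier is counted from the separated molecules; nothing was optimised in a solvent model: the gas-phase geometries are kept, and the energy in such a model is computed on them as they are. This step has a barrier of 24.3 kcal/mol in a conductor-like polarizable continuum model of acetonitrile and one of 23.1 kcal/mol in the SMD (solvation model based on density) continuum model of acetonitrile: a change of -1.2 kcal/mol. Among the steps counted for the class, 99 in all, the median of the shifts is -1.1 kcal/mol, and -1.2 kcal/mol to -0.7 kcal/mol is the span of eight in ten; this step, itself counted, lies at the lower edge of that span. As for a further step of this class, its barrier in the conductor-like model of acetonitrile less 1.1 kcal/mol stands for the one in the SMD model of acetonitrile; the margin that goes with the estimate is 0.4 kcal/mol, the span's greatest distance from the median; what the margin covers is the shift's spread among the counted steps, not a model's error. Worked through for this step, 24.3 kcal/mol less 1.1 kcal/mol equals 23.2 kcal/mol, beside 23.1 kcal/mol computed in the SMD model of acetonitrile, and that leaves 0.1 kcal/mol, inside the margin; had nothing been taken off, 1.2 kcal/mol would lie between the two.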